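At the reactant end stand two separate molecules, the azide `CC[N:7]=[N+:1]=[N-:2]` and the unsaturated aldehyde `CC/[CH:6]=[CH:5]/C=O`. In the azide, N7 bears the ethyl group and is joined to N1, which is joined to the terminal N2. In the aldehyde, C5 bears the formyl group and C6 bears an ethyl group, with a double bond drawn between them.

The product is `CC[N:7]1[N:1]=[N:2][C@@H:5](C=O)[C@@H:6]1CC`. Its ring holds N7, N1, N2, C5 and C6, five atoms as drawn. Two bonds are new. N7-C6 forms, and N2-C5 forms. C6-C5 drops to a single bond, and so does N7-N1. The whole change reads `CC[N:7]=[N+:1]=[N-:2].CC/[CH:6]=[CH:5]/C=O>>CC[N:7]1[N:1]=[N:2][C@@H:5](C=O)[C@@H:6]1CC`. At the transition state the reacting atoms form a ring of five atoms, and the carbonyl of the formyl group is s-cis to the reacting C6-C5 double bond.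

Several things are open. Where do the ends of the two molecules stand at the start of the stretch in which the bonds change, and what is the energy there? Where on that stretch is the transition state? How high is it? Do the bond changes come in one stage or in several? And where does the energy stand once the ring atoms are close?

Two conventions come in here. For the energies, barriers are counted from the complex of the two partners; unless something else is named they are given in electronic energy, in the gas phase, at B3LYP-D3(BJ)/def2-SVP. For the bonds, the bond orders are of Wiberg's kind, in the IAO basis.

The place to look at the start of the stretch is the pair of gaps, from N7 to C6 and from N2 to C5. The optimised path has it that at 4% of the stretch of the path in which the bonds change the electronic energy at B3LYP-D3(BJ)/def2-SVP in the gas phase is 6.7 kcal/mol above the complex of the two partners, with N7-C6 at 2.42 Å (bond order 0.09), N2-C5 at 2.72 Å (0.04).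

Next comes the top of the path. As for its position, the transition state comes at 42% of the stretch of the path in which the bonds change. By the same measure, judged by how far the bond changes have come, the transition state is early.

How high is that top? The calculation finds a 14.9 kcal/mol barrier in electronic energy above the complex of the two partners at B3LYP-D3(BJ)/def2-SVP in the gas phase. On the same geometry, the second level yields an 18.1 kcal/mol barrier in electronic energy above the complex of the two partners at ωB97M-V/def2-TZVP//B3LYP-D3(BJ)/def2-SVP in the gas phase.

What of the two new bonds, each taken by itself? In the calculation, N7-C6 reaches half of its change at 47% of the stretch of the path in which the bonds change. For the other one, N2-C5 reaches half of its change at 60% of that stretch.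

Is there a pause anywhere between the two ends? On this point, along the path the bonds change in one stage.

What remains is the product side of the top. The same two contacts are the thing to watch there, along with the energy. Beyond the transition state, at 77% of the stretch of the path in which the bonds change the electronic energy at B3LYP-D3(BJ)/def2-SVP in the gas phase is 0.0 kcal/mol above the complex of the two partners, with N7-C6 at 1.58 Å (bond order 0.86), N2-C5 at 1.94 Å (0.67).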